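In `C[B:8](C)[C@H:3]1[CH:1]=[CH:4][CH:9]=[C:6]1c1ccccc1F>>C[B:8](C)[C@@H:1]1[CH:3]=[C:6](c2ccccc2F)[CH:9]=[CH:4]1` you have one bond to make, B8-C1, and one to break, B8-C3. The step drawn here, read from left to right, is a [1,5]-sigmatropic shift of a boryl group around a cyclopentadiene ring. What is the reactant, then? It is `C[B:8](C)[C@H:3]1[CH:1]=[CH:4][CH:9]=[C:6]1c1ccccc1F`, a five-membered carbon ring whose atoms run C3, C1, C4, C9, C6 and back to C3. Start at C3, the one saturated ring carbon. It bears a hydrogen and the boron atom B8, and B8 carries two methyl groups, which gives it three bonds in all as drawn. The other four ring atoms form the diene: C1-C4 and C9-C6 are its double bonds, and C4-C9 is the single bond between them. C1, C4 and C9 each bear one hydrogen. C6 bears none. It carries a fluorophenyl group instead, a benzene ring with fluorine on the carbon next to the one attached to C6.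

Where does the boron end up? On C1, the ring neighbour of C3 that bears a hydrogen. And what happens to the double bonds of the ring? All four bonds around the diene change as well. C3-C6 rises to a double bond, and C4-C9 rises to a double bond. C1-C4 drops to a single bond, and C9-C6 drops to a single bond. What is new in the product, `C[B:8](C)[C@H:1]1[CH:4]=[CH:9][C:6](c2ccccc2F)=[CH:3]1`? C1 is now the saturated ring carbon, with its hydrogen and the dimethylboryl group, and C3 now stands between the boron-bearing carbon and C6, which keeps the fluorophenyl group. The geometries come from B3LYP-D3(BJ)/def2-SVP; the barriers, electronic energies in the gas phase, count from the reactant at its lowest located minimum. Between B3LYP/def2-SVP and B3LYP-D3(BJ)/def2-SVP this step's barrier moves by +0.8 kcal/mol: from 5.2 kcal/mol to 6.0 kcal/mol. Its class, 38 steps computed alike, has a median of +0.1 kcal/mol for that change, with eight of ten from -0.9 kcal/mol to +0.8 kcal/mol: this step lies at the upper edge of that span. The class's median move, +0.1 kcal/mol, is small: what counts on a next step of this class computed alike is the allowance: the barrier at B3LYP/def2-SVP with the median added came within 1.0 kcal/mol of the barrier at B3LYP-D3(BJ)/def2-SVP in eight of ten or more of these steps. This step's own sum, 5.3 kcal/mol, misses its barrier at B3LYP-D3(BJ)/def2-SVP by 0.7 kcal/mol: within the allowance; without the median added the miss is 0.8 kcal/mol; this step is itself among the 38 steps counted.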